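`C[N-:6][N+:1]#[C:3]C(F)(F)F.C[C:7](C)=[CH2:8]>>C[N:6]1[N:1]=[C:3](C(F)(F)F)[C:7](C)(C)[CH2:8]1`

`C[N-:6][N+:1]#[C:3]C(F)(F)F.C[C:7]([N+](=O)[O-])=[CH2:8]>>C[N:6]1[N:1]=[C:3](C(F)(F)F)[C@:7](C)([N+](=O)[O-])[CH2:8]1`

Taken from left to right as drawn, each of the two reactions is a 1,3-dipolar cycloaddition of a nitrile imine to an alkene.

Same in both: the nitrile imine on the left, a chain of N6, N1 and C3 with a methyl group on N6 and the trifluoromethyl group on C3, drawn with a negative charge on N6 and a positive charge on N1. Its partner on the left is an alkene with the double bond C7-C8, and C8 is a methylene end. C7 carries a methyl group in both. On the right of each reaction stands one molecule, a five-membered ring running N6, N1, C3, C7, C8 and back to N6. New on the right, for both reactions: C3-C7 forms and N6-C8 forms. C7-C8 drops to a single bond. C3-N1 is triple on the left and double on the right. The two formal charges are gone on the right. Now the one change. The second group on C7 is a methyl group in the methyl member, so C7 has two methyl groups there. In the nitro member that group is a nitro group, bound through its nitrogen. On both sides it sits directly on C7, an atom whose bonds change: on the alkene carbon on the left, on the ring carbon between C3 and C8 on the right.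

Lower means further towards the negative; at 1.0 kcal/mol or less apart, two reaction energies are too close to call; neither the kind of energy nor the medium changes: each number is an electronic reaction energy in the gas phase; the four numbers rest on the structures optimised at B3LYP-D3(BJ)/def2-SVP; both reaction energies are defined alike: the difference between the separate, relaxed molecules of the two sides, with the left-hand side subtracted.

At M06-2X/def2-TZVP the reaction energy of the methyl member is -69.8 kcal/mol and that of the nitro member -66.7 kcal/mol; the methyl member's reaction energy is the lower of the two, by 3.1 kcal/mol.

Taken at ωB97M-V/def2-TZVP, the reaction energy is -73.0 kcal/mol in the methyl member's case and -70.5 kcal/mol in the nitro member's; the methyl member's reaction energy is the lower of the two, by 2.5 kcal/mol.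

The difference, the nitro member's reaction energy less the methyl member's, is itself a reaction energy: that of a formal exchange, the nitro member's reaction run forwards and the methyl member's run backwards.

Putting ωB97M-V/def2-TZVP in place of M06-2X/def2-TZVP shifts the methyl member's reaction energy by -3.2 kcal/mol and the nitro member's by -3.8 kcal/mol; the difference reads +3.1 kcal/mol at M06-2X/def2-TZVP and +2.5 kcal/mol at ωB97M-V/def2-TZVP and so changes by 0.6 kcal/mol.

The count for this class covers 178 pairs built from 213 reactions: one reaction energy shifts by 3.4 kcal/mol and a pair's difference by 0.2 kcal/mol (median sizes); in eight pairs out of ten the difference changes by 0.5 kcal/mol at most; a lower member is named at M06-2X/def2-TZVP in 120 pairs; at ωB97M-V/def2-TZVP that member stays lower in 114, gives way in none, and the call is too close in 6; this pair is one of the pairs counted for the class.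

If a pair is a new one of this class, the difference at ωB97M-V/def2-TZVP can be put equal to the one at M06-2X/def2-TZVP, a rule that is off by 0.5 kcal/mol or less eight times out of ten; of the 120 ranked pairs the ranking survives in 114; single reaction energies are shifted at least twice as much, 3.4 kcal/mol against 0.2 kcal/mol in the median; what is measured is the change of level, not the error of either level.

The rule, applied to this pair, misses by 0.6 kcal/mol, outside the 0.5 kcal/mol allowed; the ranking is the same both times: the methyl member lies lower at M06-2X/def2-TZVP and at ωB97M-V/def2-TZVP.

How often such an estimate holds was counted on some computed cases of the class; for further cases it may hold less often.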